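I take the drawing as it stands: `CC[N:8]=[N+:7]=[N-:9].C[C:1]#[C:3]c1cccnc1>>CC[n:8]1[n:7][n:9][c:3](-c2cccnc2)[c:1]1C`. An ethyl group sits on N8, the end of the azide that carries carbon. N7 is the middle nitrogen and N9 is the bare end. On the alkyne, a methyl group sits on C1 and a pyridine ring sits on C3, joined through a ring carbon. As drawn, from left to right, this step is a 1,3-dipolar cycloaddition of an azide to an alkyne. I count what must happen. Two bonds form, N8-C1 and N9-C3. The product has a new ring of five atoms, with the ethyl group and the methyl group on neighbouring ring atoms and the pyridine ring on C3, beside N9.

Now I turn to the climb. How high is it? And when I say the barrier of this one saddle point, which number do I mean? Does it move when I pass from one kind of energy to the next? Does it move when I keep the geometries and change the level? I settle the convention now: barriers are counted from the separated molecules; unless something else is named they are given in electronic energy, in the gas phase, at ωB97M-V/def2-TZVP//B3LYP-D3(BJ)/def2-SVP. On that convention the saddle point carries a 20.9 kcal/mol barrier in electronic energy above the separated molecules at ωB97M-V/def2-TZVP//B3LYP-D3(BJ)/def2-SVP in the gas phase. That is my starting number.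

I step through the kinds of energy one at a time. Zero-point energy comes in, and I write down a 21.6 kcal/mol barrier in electronic energy with zero-point energy above the separated molecules at ωB97M-V/def2-TZVP//B3LYP-D3(BJ)/def2-SVP in the gas phase. The enthalpy of activation is the difference in enthalpy between the saddle point and the starting molecules, the heat that has to go in at constant pressure to reach that point. The calculation has a 21.1 kcal/mol barrier in enthalpy above the separated molecules at ωB97M-V/def2-TZVP//B3LYP-D3(BJ)/def2-SVP in the gas phase. Now free energy, and I note a 34.8 kcal/mol barrier in free energy (harmonic, 1 atm) above the separated molecules at ωB97M-V/def2-TZVP//B3LYP-D3(BJ)/def2-SVP in the gas phase. I keep the harmonic treatment and switch the standard state, which brings me to a 32.9 kcal/mol barrier in free energy (harmonic, 1 M) above the separated molecules at ωB97M-V/def2-TZVP//B3LYP-D3(BJ)/def2-SVP in the gas phase. I return to the original standard state with the low modes after Grimme and write down a 35.2 kcal/mol barrier in free energy (low modes after Grimme, 1 atm) above the separated molecules at ωB97M-V/def2-TZVP//B3LYP-D3(BJ)/def2-SVP in the gas phase. The remaining combination stands at a 33.4 kcal/mol barrier in free energy (low modes after Grimme, 1 M) above the separated molecules at ωB97M-V/def2-TZVP//B3LYP-D3(BJ)/def2-SVP in the gas phase.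

Now the level of theory, on unchanged geometries. In the calculation, the barrier in electronic energy above the separated molecules in the gas phase, always with the saddle point and the minima on both sides as optimised at B3LYP-D3(BJ)/def2-SVP, comes to 15.4 kcal/mol at B3LYP-D3(BJ)/def2-SVP, 21.8 kcal/mol at B3LYP/6-31G(d), 19.3 kcal/mol at B3LYP-D3(BJ)/def2-TZVP, 15.5 kcal/mol at PBE0-D3(BJ)/def2-SVP and 20.9 kcal/mol at ωB97M-V/def2-TZVP. I take each one against the level of the geometry itself. For the smaller basis without dispersion, going from B3LYP-D3(BJ)/def2-SVP to B3LYP/6-31G(d)//B3LYP-D3(BJ)/def2-SVP, in electronic energy in the gas phase, raises the barrier, counted from the separated molecules, by 6.4 kcal/mol. Next, going from B3LYP-D3(BJ)/def2-SVP to B3LYP-D3(BJ)/def2-TZVP//B3LYP-D3(BJ)/def2-SVP, in electronic energy in the gas phase, raises the barrier, counted from the separated molecules, by 3.9 kcal/mol. I finish this round with the remaining functional: going from B3LYP-D3(BJ)/def2-SVP to PBE0-D3(BJ)/def2-SVP//B3LYP-D3(BJ)/def2-SVP, in electronic energy in the gas phase, moves the barrier, counted from the separated molecules, by 0.1 kcal/mol, which counts as about the same.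

That leaves where the step leads. The step has a reaction energy in electronic energy between the minima at the two ends of the path at B3LYP-D3(BJ)/def2-SVP in the gas phase that comes to -66.7 kcal/mol. It also has a reaction energy in electronic energy between the minima at the two ends of the path at ωB97M-V/def2-TZVP//B3LYP-D3(BJ)/def2-SVP in the gas phase that comes to -69.6 kcal/mol.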